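A: `NC(O)(O)[N:8]=[C:12]=O.[H][H]>>NC(O)(O)[NH:8][CH:12]=O` is the first reaction, `C[C:9]#[N:6].C=[C:3](C)[NH:7]O>>C=[C:3](C)/[N:6]=[C:9](/C)[NH:7]O` the second reaction. Which barrier stands the higher, the one for dihydrogen adding across the isocyanate group or the one for acetonitrile inserting into a carbon-nitrogen bond of the hydroxylamine, and is the gap between them the same in electronic energy and in free energy?

B: Start with the carbon next to N8, the one with three other groups on it. Name what it carries.

A: That carbon bears an amino group, two hydroxyl groups and N8. In the reactant N8 has no hydrogen. It is doubly bonded to C12, and C12 is doubly bonded to an oxygen; these three atoms are the isocyanate group. The other reactant is dihydrogen, Ha and Hb joined by a single bond. No atom in the drawing bears a formal charge.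

B: Take the dihydrogen apart at Ha-Hb.

A: Ha-Hb breaks. N8-Ha forms, C12-Hb forms, and N8-C12 drops to a single bond. At the transition state the reacting atoms N8, C12, Hb and Ha form a ring of four atoms.

B: Now the oxygen on C12.

A: It stays doubly bonded to C12. The product therefore has a formyl group, with C12 carrying Hb and that oxygen, attached through N8. N8 now carries Ha and links the formyl group to the carbon with the amino group and the two hydroxyl groups. Those three groups stand on both sides of the arrow unchanged. What was absent at the start is a hydrogen on N8 and a hydrogen on C12.

B: Turn to acetonitrile and the triple bond C9-N6.

A: Acetonitrile has a methyl group on C9 and a triple bond from C9 to N6. In the hydroxylamine, C3 carries a methylene end and a methyl group, and a single bond joins it to N7. N7 bears a hydrogen and a hydroxyl group.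

B: Take N7-C3 in the hydroxylamine.

A: N7-C3 breaks. N7-C9 forms, C3-N6 forms, and C9-N6 drops to a double bond. At the transition state the reacting atoms N7, C9, N6 and C3 form a ring of four atoms.

B: Say what surrounds N6 in the product.

A: N6 links C3 to C9. C3 has kept its methylene end and its methyl group. C9 has kept its methyl group and now carries N7, and N7 has kept its hydrogen and its hydroxyl group. The carbon and nitrogen of the cyano group have thus been set between two atoms that were bonded at the start.

B: Lay the isocyanate group next to the cyano group.

A: In both drawings two bonds form and one breaks. The carbon-nitrogen double bond of the isocyanate group ends as a single bond, and the triple bond of the cyano group ends as a double bond. The bond that breaks joins two hydrogens in one drawing and a carbon to a nitrogen in the other. No ring is drawn in any of the molecules. On the atoms at the changing bonds, in the first reaction a hydrogen is among the atoms whose bonds form or break, in the second reaction none is; both start from two molecules and end as one; the two are paired because their electronic barriers lie within 5.0 kcal/mol, their heavy atoms within three, they share no molecule and are not of one class.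

B: Back to the hydroxylamine and the hydrogen on N7.

A: That hydrogen stands on N7 on both sides of the arrow, and its bond is untouched. Ha and Hb, in the other drawing, end on two different heavy atoms. All barriers here stand at ωB97M-V/def2-TZVP on geometries from B3LYP-D3(BJ)/def2-SVP in the gas phase; each barrier is counted from the separated molecules. Temperature 298.15 K; zero-point and thermal terms from a frequency calculation at B3LYP-D3(BJ)/def2-SVP. The barrier of the first reaction, kind by kind, in kcal/mol: 58.4 (electronic energy), 60.2 (with zero-point energy), 58.4 (enthalpy), 67.7 (free energy, harmonic, 1 atm), 65.5 (free energy, low modes after Grimme, 1 M). The second reaction's barrier in kcal/mol: electronic energy 63.1; with zero-point energy 63.6; enthalpy 62.6; free energy (harmonic, 1 atm) 75.2; free energy (low modes after Grimme, 1 M) 73.6. At 298.15 K a move of the standard state from 1 atm to 1 M takes 1.9 kcal/mol (RT ln 24.46) off both free-energy barriers: two molecules become one saddle point in each reaction. What is left of the last step once the standard state is set aside, -0.3 in the first reaction and +0.3 kcal/mol in the second, is the low modes' treatment after Grimme. The second reaction's barrier is the higher in both: by 4.7 kcal/mol in electronic energy and by 8.1 kcal/mol in free energy (low modes after Grimme, 1 M), a gap wider by 3.4 kcal/mol. Zero-point energy changes the first reaction's barrier less the second's by +1.3, the step to enthalpy by -0.8, the step to free energy by -3.3 and the last step by -0.6 kcal/mol; a plus raises the first reaction's barrier against the second's. No other step moves the gap as far as the step to free energy does; that step leads in 42 of every 100 pairs of this kind (a hydrogen at the changing bonds in one reaction alone; both from two molecules to one) chosen as this one is, computed alike, in which one step leads at all; what the step to free energy gives, zero-point energy takes back in part. Going from enthalpy to free energy (harmonic, 1 atm) moves the second reaction's barrier by +12.6 and the first reaction's by +9.3 kcal/mol: the second reaction's step is the higher by 3.3 kcal/mol. The first reaction's step from enthalpy to free energy (harmonic, 1 atm), +9.3 kcal/mol, by its parts: +8.3 from translation, +0.9 from rotation, +0.1 kcal/mol from vibrations. Of the second reaction's step of +12.6 kcal/mol from enthalpy to free energy (harmonic, 1 atm), translation gives +10.7, rotation +4.7, the vibrations -2.8 kcal/mol. The gap between the two steps comes from the motion of whole molecules (translation and rotation), 6.2 kcal/mol; 2.9 kcal/mol of it is taken back by the vibrations; the larger of the two differences comes from the motion of whole molecules in 82 of 100 pairs of this kind in which this step leads. In this pair the two zero-point steps stand the other way round; in 67 of 100 pairs of this kind the zero-point step is the lower where a hydrogen is among the atoms whose bonds form or break; this share is counted over all pairs of the kind, and asks only which zero-point step is the lower.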